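In the reaction as drawn, `COC(=O)[c:2]1nc[cH:1][n:5][n:6]1.CC[C:8]#[CH:9]>>CC[c:8]1[c:2](C(=O)OC)nc[cH:1][cH:9]1.[N:5]#[N:6]`, an ester group sits on C2 of the triazine ring and a hydrogen on C1, while the alkyne carries an ethyl group on C8 and a hydrogen on C9. The step drawn here, read from left to right, is a Diels-Alder reaction of a triazine or pyridazine with an alkyne in which dinitrogen leaves in the same kinetic step. From the saddle point the path followed at this level leads down to the aromatic ring and dinitrogen and passes the bicyclic adduct's geometry without stopping at a minimum. The left side holds two molecules. The first is the methyl ester of a six-membered ring with three nitrogen atoms and three carbon atoms. In that ring C2 lies between N6 and an unlabelled nitrogen, N6 is bonded to N5, and N5 to C1, whose other ring neighbour is an unlabelled carbon. The second is a terminal alkyne, with C8 and C9 joined by the triple bond. The right side also holds two molecules. One is a pyridine in which the ester on C2 stands next to the ethyl group on C8. The other is dinitrogen, made of N5 and N6 joined by a triple bond. On the product side C2-C8 and C1-C9 are new bonds, and they tie the alkyne carbons into the ring. C2-N6 and N5-C1 are gone, which removes N5 and N6 from the ring. By reaction energy is meant the difference between the separate, relaxed molecules of the two sides; one set of geometries, optimised at B3LYP-D3(BJ)/def2-SVP, serves both levels; the energies are electronic, in the gas phase. This step's reaction energy is -98.3 kcal/mol at B3LYP/def2-SVP and -102.6 kcal/mol at B3LYP-D3(BJ)/def2-SVP: the reaction energy shifts by -4.3 kcal/mol. In this class, with 156 steps counted, the median shift is -3.9 kcal/mol and eight of ten fall between -5.6 kcal/mol and -2.8 kcal/mol; this step, one of those counted, lies inside that span. For a further step of this class, take 3.9 kcal/mol off the value at B3LYP/def2-SVP, and the result estimates that step's reaction energy at B3LYP-D3(BJ)/def2-SVP, give or take 1.7 kcal/mol, that span's farthest reach from its median; the margin is on the shift between the two levels alone, not on how accurate either level is. For this step the rule yields -98.3 kcal/mol less 3.9 kcal/mol, that is -102.2 kcal/mol, against -102.6 kcal/mol at B3LYP-D3(BJ)/def2-SVP, a gap of 0.4 kcal/mol, inside the margin.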